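I start with the drawing and ask what sits on each reacting atom. The ethyl case looks like this: `CC[C:2]#[N+:3][N-:8]C.Cl[C:7]#[CH:5]>>CC[c:2]1[n:3][n:8](C)[cH:5][c:7]1Cl`. C2 carries the ethyl group and is tied to N3 by a triple bond. N3 is drawn with a plus and N8 with a minus. N8 carries a methyl group. That gives me a chain of three reacting atoms in the first molecule, with C2 and N8 at its two ends.

Now the partner, `[CH:5]#[C:7]Cl`. It is the same molecule in all four members. C7 carries the chlorine, C5 carries the hydrogen, and a triple bond joins them.

Which bonds must form? I count two: C2-C7 and N8-C5. The chlorine-bearing carbon goes to the carbon end of the chain, and the hydrogen-bearing carbon goes to the nitrogen end. I commit to that pairing, since the drawn product demands it. The product is `CCc1nn(C)cc1Cl`, a five-membered ring with two neighbouring nitrogens. The ethyl group and the chlorine stand on neighbouring ring carbons, and the methyl group stands on a ring nitrogen.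

What differs from member to member? One thing: the group on C2. N3, the methyl group on N8 and the whole partner stay as they are. The varied group therefore sits directly on a reacting atom, at one end of the new bond C2-C7, and the chlorine sits at the other end of that bond.

The members fall into two groups as drawn. In the first group, a saturated carbon joins C2: `CC[C:2]#[N+:3][N-:8]C` and `C[N-:8][N+:3]#[C:2]C(C)(C)C`. The ethyl group has a carbon with two hydrogens there, and the tert-butyl group has a carbon with three methyl groups. In the second group, a benzene ring joins C2: `C[N-:8][N+:3]#[C:2]c1ccc(F)cc1` and `C[N-:8][N+:3]#[C:2]c1ccc(OC)cc1`. The fluorine and the methoxy group stand on the ring position opposite the bond to C2.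

I take the forecaster's reasoning next. The forecaster reasoned that an alkyl group would conjugate poorly with the dipole. It thought that the ethyl dipole would be the least stabilized and the most reactive. The forecaster expected the small ethyl group to leave the approach to C2 open. The forecaster judged that the tert-butyl group would pay a price beside the chlorine on C7. It judged that price to be smaller than the cost of breaking up aryl conjugation. Both aryl groups were expected to delocalize the dipole's electrons over the ring and stabilize the reactant. The forecaster argued that bending toward the transition state would then cost them more. It thought that aryl dipoles would form tighter complexes with the alkyne and deepen the reference point. The forecaster reasoned that the methoxy group would raise the dipole's occupied frontier orbital and improve the interaction with the alkyne's empty orbital. It reasoned that the fluorine would lower that orbital and give the poorest match. The forecaster concluded that the barriers would rise from the ethyl member through the tert-butyl member and the 4-methoxyphenyl member to the 4-fluorophenyl member.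

I need a scale before I can test anything. Energies are given in electronic energy at ωB97M-V/def2-TZVP//B3LYP-D3(BJ)/def2-SVP in the gas phase, unless something else is named, and a barrier is counted from the complex of the two partners.

Now the barriers themselves. The blind forecast that the barriers would rise in the order the ethyl member, the tert-butyl member, the 4-methoxyphenyl member and the 4-fluorophenyl member stays open: the calculation does not settle it: in rising order of the barrier in electronic energy above the complex of the two partners at ωB97M-V/def2-TZVP//B3LYP-D3(BJ)/def2-SVP in the gas phase: the 4-methoxyphenyl member, 12.0 kcal/mol, and the ethyl member, 12.0 kcal/mol, and the tert-butyl member, 12.2 kcal/mol, and the 4-fluorophenyl member, 12.3 kcal/mol, about the same. The span of those four is a range of 0.3 kcal/mol between the lowest and the highest value of the barrier in electronic energy above the complex of the two partners at ωB97M-V/def2-TZVP//B3LYP-D3(BJ)/def2-SVP in the gas phase in the series. Beside it I put a range of 0.5 kcal/mol between the lowest and the highest value of the barrier in electronic energy above the complex of the two partners at B3LYP-D3(BJ)/def2-SVP in the gas phase in the series.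

What else changes from member to member? I take one quantity at a time, and I begin with the two ends of the path. The calculation has a reaction energy for the ethyl member of -113.7 kcal/mol in electronic energy between the minima at the two ends of the path at ωB97M-V/def2-TZVP//B3LYP-D3(BJ)/def2-SVP in the gas phase. Beside that stands a reaction energy for the tert-butyl member of -112.6 kcal/mol in electronic energy between the minima at the two ends of the path at ωB97M-V/def2-TZVP//B3LYP-D3(BJ)/def2-SVP in the gas phase. Next I read a reaction energy for the 4-fluorophenyl member of -113.0 kcal/mol in electronic energy between the minima at the two ends of the path at ωB97M-V/def2-TZVP//B3LYP-D3(BJ)/def2-SVP in the gas phase. The fourth value is a reaction energy for the 4-methoxyphenyl member of -112.2 kcal/mol in electronic energy between the minima at the two ends of the path at ωB97M-V/def2-TZVP//B3LYP-D3(BJ)/def2-SVP in the gas phase.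

Now I move to the saddle point itself, and I fix my terms for bonds and atoms: bond orders are Wiberg bond orders in the IAO basis and charges are IAO charges, at B3LYP-D3(BJ)/def2-SVP. Where on the path does it lie? The transition state is early in all four members.

How long is N8-C5 there? In rising order of the length of N8-C5 at the transition state: the 4-methoxyphenyl member, 2.40 Å, and the 4-fluorophenyl member, 2.41 Å, and the tert-butyl member, 2.41 Å, about the same; the ethyl member, 2.46 Å.

And the other new bond? The optimised structures have C2-C7 measuring 2.38 Å at the transition state of the ethyl member and C2-C7 measuring 2.42 Å at the transition state of the tert-butyl member. To these I add C2-C7 measuring 2.41 Å at the transition state of the 4-fluorophenyl member and C2-C7 measuring 2.42 Å at the transition state of the 4-methoxyphenyl member.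

How do the two new bonds stand against each other in each member? At the transition state of the ethyl member, C2-C7 and N8-C5 are about equally far along, and C2-C7 and N8-C5 are about equally far along at the transition state of the tert-butyl member. I check the two members with a benzene ring as well. At the transition state of the 4-fluorophenyl member, C2-C7 and N8-C5 are about equally far along, and C2-C7 and N8-C5 are about equally far along at the transition state of the 4-methoxyphenyl member.

One atom remains to ask about, and that is C2, the carrier of the varied group. The calculation assigns 0.02 e on C2 at the transition state of the ethyl member and 0.02 e on C2 at the transition state of the tert-butyl member. The other two members carry 0.00 e on C2 at the transition state of the 4-fluorophenyl member and 0.01 e on C2 at the transition state of the 4-methoxyphenyl member.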